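How far have the new bonds come at the saddle point of this ring closure, and how high is the climb to reach it? The step as drawn is `C/[N+:8]([CH2-:3])=[CH:6]\C#N.C/[CH:2]=[N:1]/C>>C[N:8]1[CH2:3][N:1](C)[C@H:2](C)[C@H:6]1C#N`. The step drawn here, read from left to right, is a 1,3-dipolar cycloaddition of an azomethine ylide to an imine. Partner A is `[CH2-:3]/[N+:8](C)=[CH:6]/C#N`, which bears C3, C6 and N8, and partner B is `C/[CH:2]=[N:1]/C`, which bears N1 and C2. The product, `C[C@@H:2]1[C@@H:6](C#N)[N:8](C)[CH2:3][N:1]1C`, holds a five-membered ring. Two bonds form, C6-C2 and C3-N1. C2-N1 is a double bond in partner B and drops to a single bond in the product, as does the C6-N8 double bond of partner A. In partner A, C3 is a methylene end joined to N8, and C6 carries the cyano group. As drawn, N8 bears the positive formal charge and C3 the negative one. Methyl groups stand on N8, N1 and C2. Three questions remain open from the drawing alone. How far has each bond changed at the transition state? Which partner gives electrons to the other? What does it cost to bend each partner into shape?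

The transition state has the exo shape and a single imaginary frequency of 332i cm-1. The optimised structure has lengths of 2.43 Å for C6-C2 and 2.12 Å for C3-N1 at the transition state, which compare with C6-C2 measuring 1.56 Å at the product end of the path and C3-N1 measuring 1.48 Å. For the extent of bonding, the charges are IAO charges and the bond orders are of Wiberg's kind, in the IAO basis, at B3LYP-D3(BJ)/def2-SVP. C6-C2 stands at 27% of its change in bond order at the transition state, and C3-N1 stands at 34% of its change in bond order. The two forming bonds have made 30% of their change in bond order on average, and this is an early transition state. The two forming bonds reach a synchronicity of 0.88 at the transition state. Of the bonds already present in the partners, the structure carries a bond order of 1.60 for C2-N1 at the transition state and a bond order of 1.40 for C3-N8. Along the path the bonds change in one stage.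

Now the flow of electrons. Partner A has given up 0.06 e of charge at the transition state, and partner B has taken up 0.06 e of charge at the transition state. At the methylene end of partner A, the path takes C3 with a charge of -0.26 e at the reactant end of the path to C3 with a charge of -0.14 e at the transition state. The cyano-bearing end shows C6 with a charge of -0.26 e at the reactant end of the path and C6 with a charge of -0.24 e at the transition state. How do the frontier orbitals of the two partners line up? The gap from the HOMO of partner A to the LUMO of partner B at B3LYP-D3(BJ)/def2-SVP, 5.4 eV, and the gap from the HOMO of partner B to the LUMO of partner A at B3LYP-D3(BJ)/def2-SVP, 5.3 eV, are about the same.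

The remaining questions concern energy. In this account, what follows is free energy (harmonic, 1 M) at ωB97M-V/def2-TZVP on geometries from B3LYP-D3(BJ)/def2-SVP in the gas phase, with each barrier counted from the complex of the two partners, wherever nothing else is named. For the bending of the two partners, the electronic distortion energy of partner A at B3LYP-D3(BJ)/def2-SVP in the gas phase, 10.5 kcal/mol, is larger than that of partner B, 5.8 kcal/mol. Set against this cost is an electronic interaction energy of -15.5 kcal/mol between the two distorted partners at the transition state at B3LYP-D3(BJ)/def2-SVP in the gas phase. How high is the step itself? The calculation arrives at a barrier that comes to 12.9 kcal/mol in free energy (harmonic, 1 M) above the complex of the two partners at ωB97M-V/def2-TZVP//B3LYP-D3(BJ)/def2-SVP in the gas phase. Where does the step end? The ring closes with a reaction energy of -36.5 kcal/mol in free energy (harmonic, 1 M) between the minima at the two ends of the path at ωB97M-V/def2-TZVP//B3LYP-D3(BJ)/def2-SVP in the gas phase.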